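`Cl[C:8]#[N+:2][O-:4].C[C:6](C)=[S:1]`

Two bonds have to be made here, C8-S1 and O4-C6, and none has to be broken outright; the reaction on our board is `Cl[C:8]#[N+:2][O-:4].C[C:6](C)=[S:1]>>C[C:6]1(C)[O:4][N:2]=[C:8](Cl)[S:1]1`. As drawn, from left to right, this step is a 1,3-dipolar cycloaddition of a nitrile oxide to a thiocarbonyl group.

Let us read the structures with care. The nitrile oxide carries a chlorine on C8, is drawn with a triple bond from C8 to N2, and has a formal plus charge on N2 and a formal minus charge on O4. The thiocarbonyl partner has two methyl groups on C6 and a double bond from C6 to S1. N2 stands between C8 and O4, bonded to both on each side of the arrow.

On the right, C6, O4, N2, C8 and S1 make up one ring of five atoms. Going round it, we pass from C6 to O4, to N2, to C8, to S1 and back to C6. The chlorine stays on C8, both methyl groups stay on C6, and the formal charges are gone. C8-N2 is drawn as a double bond in that ring, and S1-C6 drops to a single bond. O4-N2 is drawn single on both sides.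

Now we need a common language for the numbers we put on the board. The level is B3LYP-D3(BJ)/def2-SVP in the gas phase and the energies are given in electronic energy, unless something else is named; a barrier is counted from the complex of the two partners. Bond orders are Wiberg bond orders in the IAO basis and charges are IAO charges.

We turn to the pairs C8 with S1 and O4 with C6, the atoms of the two new bonds. At 3% of the stretch of the path in which the bonds change the electronic energy at B3LYP-D3(BJ)/def2-SVP in the gas phase is 3.6 kcal/mol above the complex of the two partners, with C8-S1 at 2.82 Å (bond order 0.06), O4-C6 at 2.67 Å (0.06).

Now to the saddle point. Where does the transition state lie? The transition state comes at 26% of the stretch of the path in which the bonds change. Judged by how far the bond changes have come at the transition state, 18% on average (under 40% early, over 60% late), the transition state is early; the per cent of the stretch says where it lies on the way, which is another measure. How high does it stand? The climb to it comes out as a barrier in electronic energy above the complex of the two partners at B3LYP-D3(BJ)/def2-SVP in the gas phase that comes to 5.4 kcal/mol. Beside it stands a barrier in electronic energy above the complex of the two partners at ωB97M-V/def2-TZVP//B3LYP-D3(BJ)/def2-SVP in the gas phase that comes to 7.3 kcal/mol. The path has a single stage.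

We go on along the path, and we keep our eyes on C8, S1, O4 and C6. At 97% of the stretch of the path in which the bonds change the electronic energy at B3LYP-D3(BJ)/def2-SVP in the gas phase is 35.4 kcal/mol below the complex of the two partners, with C8-S1 at 1.87 Å (bond order 0.98), O4-C6 at 1.53 Å (0.86). The point at 97% of that stretch is not the path's end: its energy stands 6.1 kcal/mol above the minimum at the product end of the path. The calculation gives a reaction energy of -41.5 kcal/mol in electronic energy between the minima at the two ends of the path at B3LYP-D3(BJ)/def2-SVP in the gas phase. For steps of this kind the more reliable ωB97M-V/def2-TZVP puts the reaction energy about 10 kcal/mol lower than B3LYP-D3(BJ)/def2-SVP does, which would make it about -52 kcal/mol for this step.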